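What sits at the reacting atoms of `COC(=O)[CH2:8][C:5](C)(C)[S@:4](C)=[O:7]`? C5 carries no hydrogen: it bears two methyl groups, the sulfur S4 and the carbon C8. S4 bears a methyl group and a doubly bonded oxygen, O7, besides C5, and the drawing gives this sulfur a defined configuration. C8 is a methylene carbon between C5 and the methyl ester group; one of its two hydrogens is named H8.

Which reaction is drawn, and what kind is it? The labelled reaction is `COC(=O)[CH2:8][C:5](C)(C)[S@:4](C)=[O:7]>>COC(=O)[CH:8]=[C:5](C)C.C[S:4][OH:7]`.

The step drawn here, read from left to right, is a sulfoxide syn elimination.

Which bonds change between the named atoms? H8 passes from carbon to oxygen: the H8-C8 bond breaks and the H8-O7 bond forms. The C5-S4 bond breaks as well, in the same step.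

What is new in the two products? In `COC(=O)[CH:8]=[C:5](C)C`, C8-C5 rises to a double bond; C5 now bears this bond and two methyl groups, and C8 bears one hydrogen and the methyl ester group. In `C[S:4][OH:7]`, S4-O7 drops to a single bond; S4 now bears its methyl group and O7, and O7 bears the former H8.

Gas phase, electronic energies, barriers from the reactant at its lowest located minimum; the geometries come from B3LYP-D3(BJ)/def2-SVP.

This step's barrier is 24.4 kcal/mol at M06-2X/def2-TZVP and 25.7 kcal/mol at ωB97M-V/def2-TZVP: it moves by +1.3 kcal/mol.

In its class 121 steps are computed alike, median move +1.5 kcal/mol; eight of ten of those steps lie between +1.0 kcal/mol and +1.8 kcal/mol: this step lies inside that span.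

Take the barrier at M06-2X/def2-TZVP of a next step computed alike and add the median of its class; the barrier at ωB97M-V/def2-TZVP should lie within 0.5 kcal/mol of that: among the steps counted the allowance covered eight of ten or more.

This step's own barriers, 24.4 kcal/mol at M06-2X/def2-TZVP and 25.7 kcal/mol at ωB97M-V/def2-TZVP, differ by 1.3 kcal/mol; counting the median in, the sum is 25.9 kcal/mol, the distance 0.2 kcal/mol: within the allowance.

The 121 steps counted include this step.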